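`[H]/[N:6]=[CH:4]/C[CH:8](N)[NH2:9]`

A: Start with the bonds. C8-H8 breaks and C4-H8 forms. N9-H9 breaks and N6-H9 forms. That makes two bonds made and two bonds lost, all in the same step, which takes `[H]/N=C/CC(N)N` to `[H]/N=C(\N)CCN`.

B: Show me the labels on the whole step.

A: `[H]/[N:6]=[CH:4]/C[CH:8](N)[NH2:9]>>[H]/[N:9]=[C:8](\N)C[CH2:4][NH2:6]`. C8 carries two amino groups and H8. C4 is the imine carbon, bonded to N6, and one methylene group links C4 and C8.

B: What happens to the two carbon-nitrogen bonds?

A: C4-N6 drops to a single bond. C8-N9 rises to a double bond. The imine at one end becomes an amine, and the diamino carbon at the other end becomes an amidine carbon.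

B: And the shape of the saddle point?

A: The reacting atoms form a ring of six atoms there: C8, H8, C4, N6, H9 and N9.

B: Where was the geometry found?

A: The saddle point and the minima on both sides were optimised at B3LYP-D3(BJ)/def2-SVP. The other levels are single points on those geometries.

B: Then the open questions. How high is the barrier? How does the number differ at each of the other levels?

A: The convention comes ahead of any number: energies are given in electronic energy at B3LYP-D3(BJ)/def2-SVP in the gas phase, unless something else is named, and a barrier is counted from the minimum at the reactant end of the path.

B: Begin with the dispersion term.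

A: At B3LYP-D3(BJ)/def2-SVP, in electronic energy, the D3(BJ) dispersion term lowers the barrier, counted from the minimum at the reactant end of the path, by 1.3 kcal/mol.

B: What does the other level do?

A: Set against B3LYP-D3(BJ)/def2-SVP, M06-2X/def2-TZVP//B3LYP-D3(BJ)/def2-SVP raises the barrier, counted from the minimum at the reactant end of the path, by 7.8 kcal/mol, both in electronic energy in the gas phase.

B: Now the barriers themselves.

A: For this double hydrogen transfer, the barrier in electronic energy above the minimum at the reactant end of the path in the gas phase, always with the saddle point and the minima on both sides as optimised at B3LYP-D3(BJ)/def2-SVP, comes to 52.1 kcal/mol at B3LYP-D3(BJ)/def2-SVP, 53.4 kcal/mol at B3LYP/def2-SVP and 59.9 kcal/mol at M06-2X/def2-TZVP.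

B: What of the reaction energies, in the same order of levels?

A: The geometry's own level yields a -11.7 kcal/mol reaction energy in electronic energy between the minima at the two ends of the path at B3LYP-D3(BJ)/def2-SVP in the gas phase. With the dispersion term left out, the calculation gives a -11.8 kcal/mol reaction energy in electronic energy between the minima at the two ends of the path at B3LYP/def2-SVP//B3LYP-D3(BJ)/def2-SVP in the gas phase. The remaining single point comes to a -10.8 kcal/mol reaction energy in electronic energy between the minima at the two ends of the path at M06-2X/def2-TZVP//B3LYP-D3(BJ)/def2-SVP in the gas phase.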